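`Brc1ccc(/[CH:4]=[CH:6]\[O:9][CH2:7][CH:1]=[CH2:8])cc1`

Two bonds define this rearrangement: C4-C8 forms and O9-C7 breaks. In the reactant `Brc1ccc(/[CH:4]=[CH:6]\[O:9][CH2:7][CH:1]=[CH2:8])cc1` the oxygen O9 links the styryl carbon C6 to the allyl methylene C7, and the allyl chain ends in the terminal methylene C8. In the product `Brc1ccc([C@H:4]([CH2:8][CH:1]=[CH2:7])[CH:6]=[O:9])cc1` that terminal carbon is attached to the benzylic carbon C4, while O9 remains bonded to C6 alone. The drawn structures show the accompanying changes. C6-O9 rises to a double bond, giving the aldehyde. C7-C1 rises to a double bond. C4-C6 drops to a single bond. C1-C8 drops to a single bond. The allyl fragment is thus turned end for end, and C4 becomes a stereocentre bearing the bromophenyl ring, which is a spectator in the bond changes.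

At the saddle point the reacting atoms form a ring of six atoms, and the calculation describes its shape as a chair. The saddle point and the minima on both sides were optimised at B3LYP-D3(BJ)/def2-SVP; each further level enters as a single point on those geometries.

Two questions are then open. How high is the barrier at the level of the geometries? By how much does the number differ when the same structures are evaluated at the other levels?

On conventions, what follows is electronic energy at B3LYP-D3(BJ)/def2-SVP in the gas phase wherever nothing else is named, with each barrier counted from the reactant at its lowest located minimum. For the rearrangement the optimisation level yields a barrier in electronic energy above the reactant at its lowest located minimum at B3LYP-D3(BJ)/def2-SVP in the gas phase that comes to 25.2 kcal/mol. The accompanying energy balance is a -12.7 kcal/mol reaction energy in electronic energy between the separate, relaxed molecules of the two sides at B3LYP-D3(BJ)/def2-SVP in the gas phase.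

The survey of the single points begins with the related level in the Pople-type basis, which has a barrier in electronic energy above the reactant at its lowest located minimum at B3LYP/6-31G(d)//B3LYP-D3(BJ)/def2-SVP in the gas phase that comes to 28.9 kcal/mol. As to the difference, in electronic energy in the gas phase, the change from B3LYP-D3(BJ)/def2-SVP to B3LYP/6-31G(d)//B3LYP-D3(BJ)/def2-SVP raises the barrier, counted from the reactant at its lowest located minimum, by 3.8 kcal/mol. Its energy balance is a -9.8 kcal/mol reaction energy in electronic energy between the separate, relaxed molecules of the two sides at B3LYP/6-31G(d)//B3LYP-D3(BJ)/def2-SVP in the gas phase.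

Next comes the Minnesota level in that same basis, where one finds a barrier in electronic energy above the reactant at its lowest located minimum at M06-2X/6-31G(d)//B3LYP-D3(BJ)/def2-SVP in the gas phase that comes to 31.9 kcal/mol. Against the optimisation level, in electronic energy in the gas phase, the change from B3LYP-D3(BJ)/def2-SVP to M06-2X/6-31G(d)//B3LYP-D3(BJ)/def2-SVP raises the barrier, counted from the reactant at its lowest located minimum, by 6.7 kcal/mol.

With the triple-zeta basis the corresponding result is a barrier in electronic energy above the reactant at its lowest located minimum at M06-2X/def2-TZVP//B3LYP-D3(BJ)/def2-SVP in the gas phase that comes to 32.4 kcal/mol. Here, in electronic energy in the gas phase, the change from B3LYP-D3(BJ)/def2-SVP to M06-2X/def2-TZVP//B3LYP-D3(BJ)/def2-SVP raises the barrier, counted from the reactant at its lowest located minimum, by 7.2 kcal/mol.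

The remaining level supplies a barrier in electronic energy above the reactant at its lowest located minimum at ωB97M-V/def2-TZVP//B3LYP-D3(BJ)/def2-SVP in the gas phase that comes to 31.3 kcal/mol. For this final entry, in electronic energy in the gas phase, the change from B3LYP-D3(BJ)/def2-SVP to ωB97M-V/def2-TZVP//B3LYP-D3(BJ)/def2-SVP raises the barrier, counted from the reactant at its lowest located minimum, by 6.1 kcal/mol.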